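At the reactant end of the path two separate molecules stand, with every drawn bond intact, and a sceptic accepts only what the drawing shows: `Fc1c(F)c(F)c(-[c:3]2nc[cH:5][n:1][n:2]2)c(F)c1F.C1CC1[C:8]#[CH:9]>>Fc1c(F)c(F)c(-[c:3]2nc[cH:5][c:8](C3CC3)[cH:9]2)c(F)c1F.[N:1]#[N:2]`. The left-hand molecule is a six-membered ring holding three nitrogen atoms, with N1 and N2 bonded to each other and N2 bonded to C3. C3 carries a benzene ring bearing five fluorine atoms, and C5, bonded to N1, bears a hydrogen atom. C3 and C5 stand opposite each other in the ring, with N1 and N2 on one side and a nitrogen atom and a carbon atom on the other. The right-hand molecule is a terminal alkyne: C8 bears a cyclopropyl group, C9 bears a hydrogen atom, and a triple bond joins the two. Comparing the two sides of the drawing, C3-C9 and C5-C8 form as new bonds, and C3-N2 and N1-C5 break. N1 and N2 leave as dinitrogen. What stays is a six-membered ring with one nitrogen atom, in which C8 bears the cyclopropyl group and C3 the fluorinated ring.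

As drawn, from left to right, this step is a Diels-Alder reaction of a triazine or pyridazine with an alkyne in which dinitrogen leaves in the same kinetic step. From the saddle point the path followed at this level leads down to the aromatic ring and dinitrogen and passes the bicyclic adduct's geometry without stopping at a minimum.

Two conventions come next, taken as stated. Read every energy as electronic energy at B3LYP-D3(BJ)/def2-SVP in the gas phase unless the sentence names something else, and every barrier as measured from the complex of the two partners. The charges are IAO charges and the bond orders are of Wiberg's kind, in the IAO basis.

Where does the transition state lie? The transition state is reached at 19% of the stretch of the path in which the bonds change. How far have the changing bonds come at that saddle point? Judged by how far the bond changes have come at the transition state, 21% on average (under 40% early, over 60% late), the transition state is early; the per cent of the stretch says where it lies on the way, which is another measure. And how high is it? The calculation gives a 26.8 kcal/mol barrier in electronic energy above the complex of the two partners at B3LYP-D3(BJ)/def2-SVP in the gas phase. Beside it stands a 28.8 kcal/mol barrier in electronic energy above the complex of the two partners at ωB97M-V/def2-TZVP//B3LYP-D3(BJ)/def2-SVP in the gas phase.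

Do C3-C9 and C5-C8 change one after the other, or together? Along the path C3-C9 and C5-C8 change together. Are C3-N2 and N1-C5 equally far along at the transition state? At the transition state, C3-N2 and N1-C5 are about equally far along. Take the four labelled bonds in turn: how long is each of C3-C9, C5-C8, C3-N2 and N1-C5 at the next point worth checking? At 24% of the stretch of the path in which the bonds change the electronic energy at B3LYP-D3(BJ)/def2-SVP in the gas phase is 24.9 kcal/mol above the complex of the two partners, with C3-C9 at 2.03 Å (bond order 0.52), C5-C8 at 2.06 Å (0.48), C3-N2 at 1.42 Å (1.10), N1-C5 at 1.40 Å (1.17).

Do the ring bonds C3-N2 and N1-C5 keep pace with the new bonds at C9 and C8? Along the path C3-N2 lags behind C3-C9, and along the path C5-C8 changes before N1-C5. The path runs in two stages through a single transition state, with no minimum between them.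

What remains of C3-N2 and N1-C5 at the last point to inspect? At 98% of the stretch of the path in which the bonds change the electronic energy at B3LYP-D3(BJ)/def2-SVP in the gas phase is 63.9 kcal/mol below the complex of the two partners, with C3-C9 at 1.43 Å (bond order 1.30), C5-C8 at 1.41 Å (1.32), C3-N2 at 2.34 Å (0.07), N1-C5 at 2.33 Å (0.08). The path goes on beyond the point at 98% of that stretch: the energy there is still 34.5 kcal/mol above the minimum at the product end of the path. The step as drawn carries a reaction energy of -98.4 kcal/mol in electronic energy between the minima at the two ends of the path at B3LYP-D3(BJ)/def2-SVP in the gas phase.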